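`COC(OC)/[C:8](=[CH:4]/[CH:3]=[CH2:5])[CH:7]=[CH2:2]`

C8 carries a dimethoxymethyl group, one carbon with two methoxy oxygens on it, and that is the only substituent on the six-carbon chain. C2 and C5 are unsubstituted methylene ends, and C3, C4 and C7 each bear one hydrogen. The step as drawn: `COC(OC)/[C:8](=[CH:4]/[CH:3]=[CH2:5])[CH:7]=[CH2:2]>>COC(OC)[C:8]1=[CH:7][CH2:2][CH2:5][CH:3]=[CH:4]1`. The step drawn here, read from left to right, is a 6 pi electrocyclic ring closure.

Reading the reactant along the chain: C2 is double-bonded to C7, C7 singly bonded to C8, C8 double-bonded to C4, C4 singly bonded to C3, and C3 double-bonded to C5. That makes three double bonds in a row, linked by two single bonds, and the substituted carbon C8 sits at one end of the central double bond. Across C4-C8 the drawn geometry has C3 and C7 cis, with the dimethoxymethyl group trans to C3.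

The two methylene ends, C2 and C5, are the atoms that join. C5-C2 forms and closes the ring. One bond forms and none breaks. C7-C2, C4-C8 and C5-C3 each drop to a single bond, while C8-C7 and C3-C4 each rise to a double bond.

The product is a six-membered carbocycle with two double bonds joined by the C4-C8 single bond. C2 and C5 are now neighbouring ring methylene carbons, and C8 is a ring alkene carbon that still bears the dimethoxymethyl group. The methoxy groups and their carbon take no part in any bond change as drawn.

Geometries from B3LYP-D3(BJ)/def2-SVP; on them electronic energies in the gas phase, barriers from the reactant at its lowest located minimum. +2.7 kcal/mol: by so much this step's barrier moves from B3LYP-D3(BJ)/def2-SVP, 25.8 kcal/mol, to ωB97M-V/def2-TZVP, 28.5 kcal/mol. The class's own record, 171 steps computed alike: a median move of +1.8 kcal/mol, eight of ten from +1.0 kcal/mol to +3.1 kcal/mol: this step lies inside that span. A next step of this class computed alike: its barrier at B3LYP-D3(BJ)/def2-SVP plus the class's median, give or take 1.3 kcal/mol, is what to expect at ωB97M-V/def2-TZVP: it held in eight of ten or more of these steps. For this step the sum is 27.6 kcal/mol and the barrier at ωB97M-V/def2-TZVP 28.5 kcal/mol: 0.9 kcal/mol apart, within the allowance.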